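`COc1ccc(/[C:9](=[N:8]\C)[N:1]=[N+:7]=[N-:5])cc1>>COc1ccc(-[c:9]2[n:8](C)[n:5][n:7][n:1]2)cc1`

`C/[N:8]=[C:9](\C(F)(F)F)[N:1]=[N+:7]=[N-:5]>>C[n:8]1[c:9](C(F)(F)F)[n:1][n:7][n:5]1`

Taken from left to right as drawn, each of the two reactions is an azide-tetrazole ring closure.

In the 4-methoxyphenyl member and the trifluoromethyl member alike, C9 carries a double bond to N8, which bears a methyl group, and a single bond to N1, the inner atom of the azide chain N1, N7, N5. This open-chain molecule stands on the left-hand side of each reaction, with a formal positive charge on N7 and a formal negative charge on N5. The right-hand side holds one neutral molecule, a five-membered tetrazole ring that runs C9, N8, N5, N7, N1 and back to C9. It has one bond that the left-hand side lacks: N8-N5, which closes the ring. No bond between two atoms is gone, and the two formal charges are gone. N8-C9, drawn double on the left-hand side, and C9-N1, drawn single there, are both ring bonds on the right-hand side. The one group that is changed stands on C9: a 4-methoxyphenyl ring, joined through a ring carbon, in the 4-methoxyphenyl member, and a trifluoromethyl group, joined through its carbon, in the trifluoromethyl member. On each side it sits directly on C9, an atom whose bonds change, and C9 is bonded to N8, one end of the new bond.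

The four numbers rest on the structures optimised at B3LYP-D3(BJ)/def2-SVP; two reaction energies within 1.0 kcal/mol of each other are too close to call; otherwise the more negative one is named as the lower; a reaction energy is, for both members, the difference between the reactant and the product, each at its lowest located minimum, left-hand side subtracted from right-hand side; what is compared throughout is the electronic reaction energy in the gas phase. At B3LYP-D3(BJ)/def2-SVP the 4-methoxyphenyl member shows a reaction energy of -18.3 kcal/mol, the trifluoromethyl member one of -15.4 kcal/mol; the 4-methoxyphenyl member's reaction energy is the lower of the two, by 2.9 kcal/mol. At B3LYP-D3(BJ)/def2-TZVP the reaction energy of the 4-methoxyphenyl member is -16.8 kcal/mol and that of the trifluoromethyl member -14.5 kcal/mol; the 4-methoxyphenyl member's reaction energy is the lower of the two, by 2.3 kcal/mol. Run the trifluoromethyl member's reaction forwards and the 4-methoxyphenyl member's backwards, on paper: the energy of that exchange is the trifluoromethyl member's reaction energy less the 4-methoxyphenyl member's. On going from B3LYP-D3(BJ)/def2-SVP to B3LYP-D3(BJ)/def2-TZVP the reaction energy of the 4-methoxyphenyl member shifts by +1.5 kcal/mol, the one of the trifluoromethyl member by +0.9 kcal/mol; with its sign, the difference is +2.9 kcal/mol before and +2.3 kcal/mol after the change, 0.6 kcal/mol apart. In this class, where 447 pairs of 391 reactions are counted, the median shift of a reaction energy is 0.1 kcal/mol in size, the median change of a difference 0.1 kcal/mol; eight in ten differences change by 0.3 kcal/mol or less; for the 162 pairs that can be ranked at B3LYP-D3(BJ)/def2-SVP, the ranking at B3LYP-D3(BJ)/def2-TZVP is the same in 153, reversed in none and too close to call in 9; this pair is one of the pairs counted for the class. Given a further pair from this class, the difference at B3LYP-D3(BJ)/def2-TZVP can be put equal to the one at B3LYP-D3(BJ)/def2-SVP, a rule that is off by 0.3 kcal/mol or less eight times out of ten; the ranking is kept in 153 of 162 ranked pairs; in this class one reaction energy alone shifts no more than a difference changes: 0.1 kcal/mol against 0.1 kcal/mol in the median; what is measured is the change of level, not the error of either level. The rule, applied to this pair, misses by 0.6 kcal/mol, outside the 0.3 kcal/mol allowed; the 4-methoxyphenyl member stays the lower member, at B3LYP-D3(BJ)/def2-SVP and at B3LYP-D3(BJ)/def2-TZVP.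

How often such an estimate holds was counted on some computed cases of the class; for further cases it may hold less often.

With the geometries unchanged, a better level, ωB97M-V/def2-TZVP, gives reaction energies of -23.7 kcal/mol for the 4-methoxyphenyl member and -21.9 kcal/mol for the trifluoromethyl member.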